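`CC(C)/[CH:6]=[S+:3]/[O-:5].N#Cc1cccc([C:2]#[CH:9])c1`

On the one partner an isopropyl group sits on C6, the carbon that is doubly bonded to S3. C6 also carries one hydrogen. S3 carries O5, and the pair is drawn with a formal positive charge on sulfur and a formal negative charge on oxygen. On the other partner a terminal alkyne stands on a benzene ring: C2 is the alkyne carbon bonded to the ring, and C9 is the end carbon with its one hydrogen. The ring also has a cyano group meta to the alkyne, with one ring carbon between the two substituents, and the cyano group touches none of the reacting atoms. The reaction as drawn is `CC(C)/[CH:6]=[S+:3]/[O-:5].N#Cc1cccc([C:2]#[CH:9])c1>>CC(C)[C@H:6]1[S:3][O:5][CH:9]=[C:2]1c1cccc(C#N)c1`.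

Now read the two sides against each other. C6, S3 and O5 make a chain of three atoms, and C2 and C9 make the alkyne. The new C6-C2 bond joins the carbon with the isopropyl group to the carbon with the aryl group. The new O5-C9 bond joins the oxygen to the alkyne end that carries hydrogen. The chain and the alkyne thus close into a five-membered ring of C6, S3, O5, C9 and C2 in the product `CC(C)[C@H:6]1[S:3][O:5][CH:9]=[C:2]1c1cccc(C#N)c1`, which is drawn without formal charges. The isopropyl group stays on C6, the aryl group stays on C2, and C9 keeps its hydrogen. At the saddle point the reacting atoms form a ring of five atoms. How high is that saddle point?

No structure was relaxed in a solvent: each number there rests on single points at the gas-phase geometries and is set against the gas phase; energies are electronic, at B3LYP-D3(BJ)/def2-SVP, the barrier counted from the complex of the two partners; 0.5 kcal/mol or less counts as about the same. The calculation gives the step a barrier of 17.2 kcal/mol in the gas phase. With the conductor-like model, acetonitrile raises the barrier by 1.9 kcal/mol; toluene raises it by 1.0 kcal/mol. With SMD, acetonitrile raises the barrier by 1.4 kcal/mol; toluene raises it by 0.5 kcal/mol: the second counts as about the same as in the gas phase. Which of the two continuum models is used, the conductor-like one or SMD, moves the barrier by no more than 0.5 kcal/mol for either solvent. By charge is meant the IAO charge. The labelled atoms are C6, S3 and O5 of the sulfur partner and C2 and C9 of the alkyne: C6-C2 and O5-C9 form, C6-S3 drops to a single bond and C2-C9 drops to a double bond. The labelled atoms bear 0.49 e less charge, whatever its sign, at the transition state than at the reactant end of the path. Of every 100 steps computed alike whose labelled atoms bear over 0.10 e less charge, signs aside, at the transition state, acetonitrile in the conductor-like model lowers the barrier in 31, leaves it about the same in 35 and raises it in 34: this step is one of the 34 with the higher barrier; in SMD acetonitrile raises this step's barrier. The def2-SVP basis is too small for the bonds of oxidised sulfur. On the same geometries the more reliable ωB97M-V/def2-TZVP gives this step a gas-phase barrier of 26.0 kcal/mol.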